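Question: for the cycloaddition `c1coc(/[CH:5]=[CH:3]/[CH:7]=[CH2:6])c1.N#C/[CH:1]=[CH:9]/Cl>>N#C[C@H:1]1[CH2:6][CH:7]=[CH:3][C@@H:5](c2ccco2)[C@@H:9]1Cl`, how high is the barrier at each of the levels applied to one set of optimised structures, and how does each value stand against that of the geometry's own level?

At the saddle point the reacting atoms C1, C6, C7, C3, C5 and C9 form a ring of six atoms, and the arrangement is endo. The diene `c1coc(/[CH:5]=[CH:3]/[CH:7]=[CH2:6])c1` carries a furyl group on C5 and ends in the methylene carbon C6. The alkene `N#C/[CH:1]=[CH:9]/Cl` carries the cyano group on C1 and the chlorine atom on C9. Reading the product `N#C[C@H:1]1[CH2:6][CH:7]=[CH:3][C@@H:5](c2ccco2)[C@@H:9]1Cl`, two bonds form: C6-C1 is a new bond, and C5-C9 is a new bond. C7-C3 rises to a double bond. C6-C7 drops to a single bond, C3-C5 drops to a single bond, and C1-C9 drops to a single bond. The methylene end therefore joins the carbon that bears the cyano group, and the carbon that bears the furyl group joins the carbon that bears chlorine.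

The saddle point and the minima on both sides were optimised at B3LYP-D3(BJ)/def2-SVP in the gas phase; every other level is a single point on those structures. Two things are open. How high is the barrier at each level? Which way, and by how much, does each level differ from the geometry's own? As a convention, energies are given in electronic energy at B3LYP-D3(BJ)/def2-SVP in the gas phase, unless something else is named, and a barrier is counted from the separated molecules.

For the barriers, with the saddle point and the minima on both sides kept as optimised at B3LYP-D3(BJ)/def2-SVP, the barrier in electronic energy above the separated molecules in the gas phase comes to 13.7 kcal/mol at B3LYP-D3(BJ)/def2-SVP, 25.3 kcal/mol at B3LYP/6-31G(d), 25.5 kcal/mol at B3LYP/def2-SVP, 11.7 kcal/mol at PBE0-D3(BJ)/def2-SVP, 19.1 kcal/mol at ωB97X-D/6-311+G(d,p) and 17.6 kcal/mol at ωB97X-D/def2-SVP.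

The reaction energies come next, taken in the order of the names. The geometry's own level yields a reaction energy in electronic energy between the separate, relaxed molecules of the two sides at B3LYP-D3(BJ)/def2-SVP in the gas phase that comes to -38.7 kcal/mol. The same structures give a reaction energy in electronic energy between the separate, relaxed molecules of the two sides at B3LYP/6-31G(d)//B3LYP-D3(BJ)/def2-SVP in the gas phase that comes to -26.9 kcal/mol. Next stands a reaction energy in electronic energy between the separate, relaxed molecules of the two sides at B3LYP/def2-SVP//B3LYP-D3(BJ)/def2-SVP in the gas phase that comes to -26.8 kcal/mol. Then comes a reaction energy in electronic energy between the separate, relaxed molecules of the two sides at PBE0-D3(BJ)/def2-SVP//B3LYP-D3(BJ)/def2-SVP in the gas phase that comes to -48.5 kcal/mol. The computed value after that is a reaction energy in electronic energy between the separate, relaxed molecules of the two sides at ωB97X-D/6-311+G(d,p)//B3LYP-D3(BJ)/def2-SVP in the gas phase that comes to -43.9 kcal/mol. The remaining single point gives a reaction energy in electronic energy between the separate, relaxed molecules of the two sides at ωB97X-D/def2-SVP//B3LYP-D3(BJ)/def2-SVP in the gas phase that comes to -47.9 kcal/mol.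

Now the shifts of the barrier against the geometry's own level, in the same order. As for the dispersion term, at B3LYP-D3(BJ)/def2-SVP, in electronic energy, the D3(BJ) dispersion term lowers the barrier, counted from the separated molecules, by 11.8 kcal/mol. In electronic energy in the gas phase, the change from B3LYP-D3(BJ)/def2-SVP to B3LYP/6-31G(d)//B3LYP-D3(BJ)/def2-SVP raises the barrier, counted from the separated molecules, by 11.6 kcal/mol. In electronic energy in the gas phase, the change from B3LYP-D3(BJ)/def2-SVP to PBE0-D3(BJ)/def2-SVP//B3LYP-D3(BJ)/def2-SVP lowers the barrier, counted from the separated molecules, by 2.0 kcal/mol. In electronic energy in the gas phase, the change from B3LYP-D3(BJ)/def2-SVP to ωB97X-D/6-311+G(d,p)//B3LYP-D3(BJ)/def2-SVP raises the barrier, counted from the separated molecules, by 5.4 kcal/mol. In electronic energy in the gas phase, the change from B3LYP-D3(BJ)/def2-SVP to ωB97X-D/def2-SVP//B3LYP-D3(BJ)/def2-SVP raises the barrier, counted from the separated molecules, by 3.9 kcal/mol.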